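The first reaction starts from `C/[CH:3]=[C:4](\C)C[N:2]=[C:9]=N`, the second reaction from `O[N:6]1C[CH:7]1[NH2:10]`.

The first reaction's molecule is an open chain with no ring anywhere. Its alkene is C4-C3. C3 carries a methyl group and one hydrogen; C4 carries a second methyl group and a methylene group. That methylene group links on to N2. N2 is doubly bonded to C9, and C9 is doubly bonded in turn to a terminal nitrogen that bears one hydrogen. The chain thus ends in a carbodiimide group, and a tether of one methylene group separates it from the alkene.

The second reaction's molecule is a three-membered ring of N6, C7 and one methylene carbon. N6 bears a hydroxy group. C7 bears H7 and an amino group, whose nitrogen is N10. C7 is bonded to two nitrogens, N6 in the ring and N10 outside it.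

The first reaction ends at `[H]/N=[C:9]1/[N:2]2C[C:4]2(C)[CH:3]1C`. Two bonds form: C3-C9 and C4-N2. C4-C3 drops to a single bond, and N2-C9 drops to a single bond. Neither of these two atom pairs comes apart. C9 keeps its double bond to the terminal nitrogen, which now makes an imine group on the ring. C3, C4, N2 and C9 make a four-membered ring. N2, C4 and the methylene carbon make a three-membered ring. The two rings share the C4-N2 bond. Both methyl groups stay where they were, on C3 and C4, and C3 keeps its hydrogen. At the transition state the reacting atoms form a ring of four atoms.

The second reaction ends at `O[NH:6]C[C-:7]=[NH2+:10]`. One bond forms and two break. C7-N6 breaks, and the three-membered ring opens. C7-H7 breaks and N6-H7 forms: H7 moves from C7 to N6. C7-N10 rises to a double bond. The end structure is an open chain. N6 now holds the hydroxy group, the former H7 and the methylene group, and the methylene group runs on to C7. C7 is left with two neighbours, the methylene carbon and N10. As drawn, C7 carries a formal negative charge and N10 a formal positive charge; the starting structure has no formal charges. At the transition state C7, N6 and H7 form a ring of three atoms, and C7-N10 lies outside it.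

Next, the two drawings side by side. One builds rings: the first reaction goes from no ring to two. The other undoes one: the second reaction goes from one ring to none. Each molecule holds two nitrogens, and the second reaction's molecule holds an oxygen too. The first reaction's molecule has six carbons, the second reaction's two. In the first reaction's drawing, hydrogens sit on the two methyl groups, the methylene group, the alkene carbon with a methyl group and the terminal nitrogen. In the second reaction's drawing they sit on the hydroxy group, the amino group, the methylene group and the ring carbon that bears the amino group; H7 is the one on that carbon.

Sorting the pair by those hydrogens, one or more of the bonds that form or break in the second reaction end at a hydrogen atom, in the first reaction none does; both start from one molecule and end as one; the two are paired because their electronic barriers lie within 5.0 kcal/mol, their heavy atoms within three, they share no molecule and are not of one class.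

Each drawing keeps one methylene group, bonded to the same two neighbours at the start and at the end.

All barriers here stand at ωB97M-V/def2-TZVP on geometries from B3LYP-D3(BJ)/def2-SVP in the gas phase; each barrier is counted from the minimum at the reactant end of the path. A frequency calculation at B3LYP-D3(BJ)/def2-SVP gives the zero-point and thermal terms; the temperature is 298.15 K.

From electronic energy to free energy, the first reaction's barrier in kcal/mol reads 50.0 (electronic energy), 49.6 (zero-point energy added), 48.7 (enthalpy), 51.3 (free energy, harmonic, 1 atm), 50.8 (free energy, low modes after Grimme, 1 M). For the second reaction, in kcal/mol: 52.0 in electronic energy, 48.8 with zero-point energy, 48.8 as an enthalpy, 48.9 as a free energy (harmonic, 1 atm), 48.9 as a free energy (low modes after Grimme, 1 M).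

Moving the standard state from 1 atm to 1 M leaves both free-energy barriers as they are: in each reaction one species goes in and one saddle point comes out. The low modes' treatment after Grimme moves the first reaction's barrier by about -0.4 and the second's by about 0.0 kcal/mol in the last step, apart from the standard state.

In electronic energy the second reaction's barrier is the higher by 2.0 kcal/mol; in free energy (low modes after Grimme, 1 M) the first reaction's is, by 1.9 kcal/mol: the order has turned round. Step by step, the first reaction's barrier less the second's changes by +2.8 with zero-point energy, by -0.9 on the way to enthalpy, by +2.5 on the way to free energy and by -0.5 kcal/mol in the last step; a plus raises the first reaction's barrier against the second's. No other step moves the gap as far as zero-point energy does; that step leads in 74 of every 100 pairs of this kind (a hydrogen at the changing bonds in one reaction alone; both from one molecule to one) chosen as this one is, computed alike, in which one step leads at all; the parts of zero-point energy and of the step to enthalpy have opposite signs. With zero-point energy the second reaction's barrier changes by -3.2 and the first reaction's by -0.4 kcal/mol: the lower step is the second reaction's.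

The bond C7-H7 sits on the ring carbon of the second reaction's three-membered ring, the carbon that bears the amino group.

As drawn, the first reaction starts with ten bonds to hydrogen, the second with six. The first reaction has ten modes above 2,500 cm-1 in the reactant and ten at the saddle point; the second has six and five; in both the first count equals the number of bonds to hydrogen atoms; the second reaction has one such mode fewer at its saddle point and one bond to hydrogen that breaks, C7-H7; the first reaction has none fewer and none that breaks. The modes above 2,500 cm-1 move the first reaction's barrier by -0.1 and the second's by -4.8 kcal/mol: the second reaction's part is the lower; all other modes together move the first's by -0.3 and the second's by +1.6 kcal/mol. As in 79 of 100 pairs of this kind, the reaction with a hydrogen among the atoms whose bonds form or break has the lower zero-point step; this share is counted over all pairs of the kind, and asks only which zero-point step is the lower. In the second reaction one stretch of a bond to hydrogen, a mode above 2,500 cm-1, is there in the reactant and not at the saddle point: that of the bond that breaks; its zero-point energy comes off the barrier; of the gap of 4.7 kcal/mol that the modes above 2,500 cm-1 put between the two zero-point steps, all other modes together close 1.9 kcal/mol again.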